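The question is which bonds this step makes and breaks, atom by atom, and where the step stands within its class. The groups at the reacting atoms can be read off the drawn reaction, `C/[CH:9]=[CH:10]/CC#N.N#Cc1cccc([C:3](=[O:4])[O:8][OH:1])c1>>C[C@@H:9]1[C@@H:10](CC#N)[O:1]1.N#Cc1cccc([C:3]([OH:4])=[O:8])c1`. As drawn, from left to right, this step is an epoxidation of an alkene by a peracid (the Prilezhaev reaction).

The alkene `C/[CH:9]=[CH:10]/CC#N` is an open-chain nitrile with a double bond between C9 and C10. C9 carries a methyl group and one hydrogen. C10 carries one hydrogen and a methylene group, and that methylene group bears the cyano group. Its partner, the peracid `N#Cc1cccc([C:3](=[O:4])[O:8][OH:1])c1`, is a benzene ring with a cyano group meta to the ring position that bears C3. C3 is the carbon of the peroxy acid group: it carries O4 as its carbonyl oxygen and is singly bonded to O8. O8 is joined to O1, and O1 bears H1.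

On the right stands the epoxide `C[C@H:9]1[O:1][C@@H:10]1CC#N`, which has a three-membered ring. Its ring atoms are C9, C10 and O1, with the methyl group on C9 and the cyano-bearing methylene group on C10. Beside it stands the carboxylic acid `N#Cc1cccc([C:3](=[O:8])[OH:4])c1`, in which O4 is the hydroxyl oxygen and O8 the carbonyl oxygen.

O1 passes from O8 to the two alkene carbons: O1-O8 breaks, while C9-O1 and C10-O1 form. C9-C10 drops to a single bond. H1 passes from O1 to O4: O1-H1 breaks and H1-O4 forms. C3-O4 drops to a single bond, and O8-C3 rises to a double bond.

All energies are electronic energies in the gas phase; the geometries come from B3LYP-D3(BJ)/def2-SVP and stay the same at both levels; a reaction energy is the difference between the separate, relaxed molecules of the two sides. At M06-2X/def2-TZVP this step's reaction energy is -55.7 kcal/mol; at ωB97M-V/def2-TZVP it is -52.8 kcal/mol: a shift of +2.9 kcal/mol. Within the class, over 503 counted steps, the median shift is +3.1 kcal/mol and eight of ten fall between +2.5 kcal/mol and +3.8 kcal/mol; this step is among those counted and lies inside that span. On a further step of the class, its reaction energy at M06-2X/def2-TZVP plus 3.1 kcal/mol stands for the one at ωB97M-V/def2-TZVP, allowing 0.7 kcal/mol, as far as that span reaches from the median; it is the shift's spread that the margin measures: how near either level comes to the true value is another matter. Applied to this step, the rule turns -55.7 kcal/mol into -52.6 kcal/mol (plus 3.1 kcal/mol), against -52.8 kcal/mol at ωB97M-V/def2-TZVP, a gap of 0.2 kcal/mol, inside the margin.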